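`CC(=O)C(C)(C)[c:3]1[n:4][s:7][c:6](=O)[o:5]1>>CC(=O)C(C)(C)[C:3]#[N+:4][S-:7].O=[C:6]=[O:5]`

`CCOC(=O)C(C)(C)[c:3]1[n:4][s:7][c:6](=O)[o:5]1>>CCOC(=O)C(C)(C)[C:3]#[N+:4][S-:7].O=[C:6]=[O:5]`

One class holds both reactions shown: taken from left to right as drawn, either one is a loss of carbon dioxide from a 1,3,4-oxathiazol-2-one to a nitrile sulfide.

The acetyl member and the ethoxycarbonyl member both start on the left-hand side from the same five-membered ring, built from four kinds of atom: carbon, nitrogen, sulfur and oxygen, with oxygen as a ring member and as a carbonyl oxygen. Both have carbon dioxide among the products on the right-hand side. Around the ring the atoms run C3, N4, S7, C6, O5, and O5 is bonded back to C3; the carbonyl oxygen stands on C6. Two bonds break: C3-O5 and S7-C6. C6-O5 rises to a double bond, and C6 with its two oxygen atoms makes up the carbon dioxide. The other product holds the open chain C3, N4, S7, in which C3-N4 is drawn as a triple bond, N4 bears a formal positive charge and S7 a formal negative charge. The one changed group is the acetyl group in the acetyl member and the ethoxycarbonyl group in the ethoxycarbonyl member. On both sides it stands on the carbon that bears two methyl groups and is bonded to C3, with that one carbon between the group and C3.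

Structures are not part of the comparison: reactants and products are those optimised at B3LYP-D3(BJ)/def2-SVP for both levels; the reaction energies compared are electronic ones, for the gas phase; a difference of 1.0 kcal/mol or less is too close to call; above that, the lower reaction energy is the more negative or less positive one; a reaction energy is, for both members, the difference between the separate, relaxed molecules of the two sides, left-hand side subtracted from right-hand side.

The acetyl member has a reaction energy of 16.4 kcal/mol at B3LYP-D3(BJ)/def2-SVP, the ethoxycarbonyl member one of 17.7 kcal/mol: the acetyl member is lower in reaction energy by 1.3 kcal/mol.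

Taken at ωB97M-V/def2-TZVP, the reaction energy is 22.3 kcal/mol in the acetyl member's case and 24.5 kcal/mol in the ethoxycarbonyl member's: the acetyl member is lower in reaction energy by 2.2 kcal/mol.

Run the ethoxycarbonyl member's reaction forwards and the acetyl member's backwards, on paper: the energy of that exchange is the ethoxycarbonyl member's reaction energy less the acetyl member's.

Between B3LYP-D3(BJ)/def2-SVP and ωB97M-V/def2-TZVP the shifts in reaction energy are +5.9 kcal/mol for the acetyl member, +6.8 kcal/mol for the ethoxycarbonyl member; the difference reads +1.3 kcal/mol at B3LYP-D3(BJ)/def2-SVP and +2.2 kcal/mol at ωB97M-V/def2-TZVP and so changes by 0.9 kcal/mol.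

Within the class (189 counted pairs from 157 reactions), a reaction energy shifts by 7.4 kcal/mol in the median, a difference by 0.3 kcal/mol (sizes only); eight in ten differences change by 0.7 kcal/mol at most; 50 pairs can be ranked at B3LYP-D3(BJ)/def2-SVP, and at ωB97M-V/def2-TZVP the ranking is unchanged in 40, reversed in none and lost, as too close, in 10; this pair is part of that count.

Given a further pair from this class, carry the difference at B3LYP-D3(BJ)/def2-SVP over unchanged; eight times out of ten the difference at ωB97M-V/def2-TZVP lies within 0.7 kcal/mol of that; in 40 of the 50 ranked pairs the lower member stays the same; one reaction energy alone shifts by 7.4 kcal/mol in the median, at least double the 0.3 kcal/mol of a difference; the 0.7 kcal/mol reflects how the differences scatter, not how accurate either level is.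

Held against that rule, this pair's difference changes by 0.9 kcal/mol, outside the rule's 0.7 kcal/mol; at B3LYP-D3(BJ)/def2-SVP as at ωB97M-V/def2-TZVP, the lower reaction energy belongs to the acetyl member.

How often such an estimate holds was counted on some computed cases of the class; for further cases it may hold less often.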